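`CC(=O)[C:9]#[N+:6][O-:2].C[C:8]#[CH:7]`

Let me run this one through in my head. I begin with the ring. Five atoms take part: O2, N6, C9, C7 and C8. Three of them come from one molecule, `CC(=O)[C:9]#[N+:6][O-:2]`. There C9 carries the acetyl group and is triply bonded to N6, and N6 carries O2. N6 is drawn with a positive formal charge, O2 with a negative one. The other two atoms come from `C[C:8]#[CH:7]`. C7 is the end of the triple bond that bears hydrogen. C8 bears the methyl group.

Now the product, `CC(=O)[c:9]1[n:6][o:2][c:8](C)[cH:7]1`. I trace the ring: C9, N6, O2, C8, C7 and back to C9. Two bonds are new. C9-C7 forms. O2-C8 forms. These two close the ring, so the acetyl group on C9 and the methyl group on C8 end up on either side of C7. The three bonds that were already there, N6-O2, C9-N6 and C7-C8, stay in the ring.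

I write down what is open. Where do the atoms stand near the start of the bond changes? How high is the barrier, and where on the path does the top lie? Do the two new bonds close together, or one after the other? Does the path pause anywhere?

I need conventions before any number. On bonding, by bond order is meant the Wiberg bond order in the IAO basis, by charge the IAO charge. On energies, what follows is electronic energy at B3LYP-D3(BJ)/def2-SVP in the gas phase wherever nothing else is named, with each barrier counted from the complex of the two partners.

I go to the reactant end and look at the two gaps that have to close, carbon to carbon and oxygen to carbon. In the calculation, at 1% of the stretch of the path in which the bonds change the electronic energy at B3LYP-D3(BJ)/def2-SVP in the gas phase is 8.5 kcal/mol above the complex of the two partners, with C9-C7 at 2.40 Å (bond order 0.09), O2-C8 at 2.87 Å (0.04).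

Next I look for the top of the path. I find that the transition state comes at 16% of the stretch of the path in which the bonds change. The climb to it comes out as a barrier of 11.3 kcal/mol in electronic energy above the complex of the two partners at B3LYP-D3(BJ)/def2-SVP in the gas phase. A single-point energy on the same geometry yields a barrier of 13.9 kcal/mol in electronic energy above the complex of the two partners at ωB97M-V/def2-TZVP//B3LYP-D3(BJ)/def2-SVP in the gas phase. Is that top close to the reactant side or to the product side? Here judged by how far the bond changes have come, the transition state is early.

Now I walk on past the top, toward the product end. I keep my eye on the same two gaps and on the energy. Computed, at 75% of the stretch of the path in which the bonds change the electronic energy at B3LYP-D3(BJ)/def2-SVP in the gas phase is 38.5 kcal/mol below the complex of the two partners, with C9-C7 at 1.48 Å (bond order 1.06), O2-C8 at 1.94 Å (0.70).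

Is there a resting place between the two ends? As for its shape, the path runs in one stage.

One question is left, the sequence of the two new bonds. I take each bond by itself and ask where it passes the midpoint of its own change. For the carbon-carbon bond, C9-C7 reaches half of its change at 34% of the stretch of the path in which the bonds change. For the oxygen-carbon bond, O2-C8 reaches half of its change at 63% of that stretch. I commit to the sequence: along the path O2-C8 lags behind C9-C7.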